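Start with the bonds that have to be made and broken, and read them off the labelled drawing: `C[CH:8]=[C:3]=O.O=[N+]([O-])c1cccc([CH:5]=[O:4])c1>>C[C@H:8]1[C:3](=O)[O:4][C@@H:5]1c1cccc([N+](=O)[O-])c1`. What has to be made? Two new bonds: C8-C5 forms and C3-O4 forms. And what has to be broken? No atom leaves and no bond breaks outright: C8-C3 drops to a single bond, and C5-O4 drops to a single bond.

Now take the two molecules in turn, with the drawing in front of you. One is a ketene, `C[CH:8]=[C:3]=O`. In it C3 stands between two cumulated double bonds, one to C8 and one to its own oxygen, and C8 bears a methyl group and a hydrogen. The other is an aldehyde, `[O:4]=[CH:5]c1cccc([N+](=O)[O-])c1`. Here C5 bears a hydrogen and a benzene ring, O4 is doubly bonded to C5, and a nitro group stands meta to C5 on that benzene ring.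

What do you get when you join them? Follow the atoms round: C8 is bonded to C3, C3 to O4, O4 to C5, and C5 to C8, so the product `C[C@H:8]1[C:3](=O)[O:4][C@@H:5]1c1cccc([N+](=O)[O-])c1` holds a ring of four atoms. C3 keeps its double bond to the other oxygen, and this ring is a beta-lactone. Now count the bonds at each carbon. C8 has its methyl group, its hydrogen, C3 and C5, and C5 has its hydrogen, its benzene ring, O4 and C8. Both are stereocentres in the product as drawn. Neither hydrogen moves, and the nitro group and the methyl group stay as they are.

That leaves a question of energy: how high is the barrier for this step?

No structure was relaxed in a solvent: each number there rests on single points at the gas-phase geometries and is set against the gas phase; energies are electronic, at B3LYP-D3(BJ)/def2-SVP, the barrier counted from the complex of the two partners; 0.5 kcal/mol or less counts as about the same. For this step the calculation finds a barrier of 22.0 kcal/mol in the gas phase. Acetonitrile lowers the barrier by 2.6 kcal/mol in the conductor-like model and lowers it by 2.9 kcal/mol in SMD. Toluene lowers the barrier by 1.3 kcal/mol in the conductor-like model and lowers it by 1.4 kcal/mol in SMD. In the conductor-like model the barrier comes out 1.3 kcal/mol lower in acetonitrile than in toluene. The charges are IAO charges. The labelled atoms are, as drawn, C8 and C3 of the ketene and C5 and O4 of the aldehyde, and at them C8-C5 and C3-O4 form, and C8-C3 and C5-O4 each drop to a single bond. At the transition state the labelled atoms bear 0.19 e less charge, signs aside, than at the reactant end of the path. Take 100 steps computed alike whose labelled atoms bear over 0.10 e less charge, signs aside, at the transition state: acetonitrile in the conductor-like model lowers the barrier in 31 of them, leaves it about the same in 35 and raises it in 34; this step is among the 31 with the lower barrier; in SMD acetonitrile lowers this step's barrier.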